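`C/[CH:2]=[C:1](\C)[O:3][B:8](C)C.[CH2:7]=[O:5]>>C[C@H:2]([C:1](C)=[O:3])[CH2:7][O:5][B:8](C)C`

`C/[CH:2]=[C:1](\C(F)(F)F)[O:3][B:8](C)C.[CH2:7]=[O:5]>>C[C@@H:2]([C:1](C(F)(F)F)=[O:3])[CH2:7][O:5][B:8](C)C`

Taken from left to right as drawn, each of the two reactions is an aldol addition of a boron enolate to an aldehyde over a ring of six in which boron passes from the enolate's oxygen to the aldehyde's.

The trifluoromethyl member carries a trifluoromethyl group on C1 where the methyl member carries a methyl group. The left-hand side of each member holds two molecules. One is the boron enolate, in which a double bond joins C2 to C1, and O3 on C1 is bonded to B8, the boron atom with its two methyl groups. The other is the aldehyde, with a double bond between C7 and O5. The right-hand side of each member is a single open-chain molecule, a ketone, in which the chain runs from C1 through C2, C7 and O5 to B8. In both members, the right-hand side has two new bonds, C2-C7 and B8-O5, and O3-B8 is gone. C1-O3 rises to a double bond, C2-C1 drops to a single bond, and O5-C7 drops to a single bond. The changed group stands directly on an atom whose bonds change: on the left-hand side on the enolate carbon C1, on the right-hand side on the ketone carbon C1, which has C2 and O3 as neighbours.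

The level B3LYP-D3(BJ)/def2-SVP and electronic energy are common to the four reaction energies; both reaction energies are defined alike: the difference between the separate, relaxed molecules of the two sides, with the left-hand side subtracted; reactants and products keep their gas-phase structures, and the solvent model is applied to these in a single-point calculation; which member has the lower, that is the more negative, reaction energy is said only for differences above 1.0 kcal/mol. Taken in the gas phase, the reaction energy is -35.9 kcal/mol in the methyl member's case and -31.9 kcal/mol in the trifluoromethyl member's; the difference comes to 4.0 kcal/mol, and the lower value belongs to the methyl member. The methyl member has a reaction energy of -35.4 kcal/mol in a conductor-like polarizable continuum model of acetonitrile, the trifluoromethyl member one of -30.7 kcal/mol; the two differ by 4.7 kcal/mol, with the methyl member the lower. On paper, the trifluoromethyl member's reaction forwards and the methyl member's backwards add up to an exchange, whose energy is the trifluoromethyl member's reaction energy less the methyl member's. The methyl member's reaction energy shifts by +0.5 kcal/mol between the gas phase and the conductor-like model of acetonitrile; the trifluoromethyl member's shifts by +1.2 kcal/mol; that takes the difference from +4.0 kcal/mol to +4.7 kcal/mol: a change of 0.7 kcal/mol. For 43 counted pairs from 38 reactions of the class, 0.5 kcal/mol is the median size of a difference's change, 0.8 kcal/mol that of a reaction energy's shift; in eight pairs out of ten the change is 1.0 kcal/mol or less; a lower member is named in the gas phase in 29 pairs; in the conductor-like model of acetonitrile that member stays lower in 27, gives way in none, and the call is too close in 2; this pair is one of the pairs counted for the class. Given a further pair from this class, take the difference in the conductor-like model of acetonitrile to be its value in the gas phase: within 1.0 kcal/mol of that value eight times out of ten; of the 29 ranked pairs the ranking survives in 27; a difference changes by 0.5 kcal/mol in the median, a reaction energy on its own shifts by 0.8 kcal/mol: more, though not twice as much; the counts compare one setting with the other and give no verdict on the continuum model. This pair: a change of 0.7 kcal/mol in the difference, within the 1.0 kcal/mol that covers eight pairs in ten; the ranking is the same both times: the methyl member lies lower in the gas phase and in the conductor-like model of acetonitrile.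

How often such an estimate holds was counted on some computed cases of the class; for further cases it may hold less often.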